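Which bonds have to be made and broken in `N#CC[CH:10]=[CH2:8].O=[N+]([O-])c1cccc([C:1](=[O:6])[O:9][OH:7])c1>>N#CC[C@H:10]1[CH2:8][O:7]1.O=[N+]([O-])c1cccc([C:1]([OH:6])=[O:9])c1`? C8-O7 forms, C10-O7 forms and H7-O6 forms: three new bonds. O7-O9 breaks and O7-H7 breaks: two bonds lost.

And the bonds that stay but change their order? C8-C10 drops to a single bond, C1-O6 drops to a single bond, and O9-C1 rises to a double bond.

Where does O7 end up? In the peroxy acid `[O:6]=[C:1]([O:9][OH:7])c1cccc([N+](=O)[O-])c1`, O7 is the outer oxygen of the peroxy chain, joined to O9 and carrying H7. In the product `N#CC[C@H:10]1[CH2:8][O:7]1`, it is joined to C8 and to C10. C8 is the methylene end of the alkene `[CH2:8]=[CH:10]CC#N`, and C10 is the carbon that bears the cyanomethyl group. That product is a three-membered ring of two carbons and one oxygen, an epoxide. It is drawn as one mirror form, with C10 as its stereocentre.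

What becomes of the carboxyl end? In the peroxy acid, C1 bears O6 as its carbonyl oxygen and O9 as the inner oxygen of the peroxy chain. In the carboxylic acid `[O:9]=[C:1]([OH:6])c1cccc([N+](=O)[O-])c1`, O9 is the carbonyl oxygen and O6 is the hydroxyl oxygen, carrying the former H7. The two oxygens on C1 have exchanged their roles as drawn. O7 and H7 start on the same end of the peroxy chain, and they part in the same step.

Which parts keep all their bonds? The cyano group, its methylene link to C10, the benzene ring and the nitro group, which stands meta to the ring carbon bearing C1, are the same on both sides of the arrow.

How high is the barrier of this step?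

No structure was relaxed in a solvent: each number there rests on single points at the gas-phase geometries and is set against the gas phase; energies are electronic, at B3LYP-D3(BJ)/def2-SVP, the barrier counted from the complex of the two partners; 0.5 kcal/mol or less counts as about the same. The calculation gives this step a barrier of 19.1 kcal/mol in the gas phase. For acetonitrile, the conductor-like model lowers the barrier by 3.1 kcal/mol; SMD lowers it by 2.9 kcal/mol. For toluene, the conductor-like model lowers the barrier by 1.7 kcal/mol; SMD lowers it by 1.5 kcal/mol. Of the two solvents in the conductor-like model, acetonitrile gives the lower barrier, by 1.4 kcal/mol.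

Charges are IAO charges. The named atoms are, as drawn, the alkene carbons C8 and C10, the peroxy oxygens O7 and O9 with H7 on O7, and the carboxyl carbon C1 with its carbonyl oxygen O6; at them C8-O7 forms, C10-O7 forms, H7-O6 forms, O7-H7 breaks, O7-O9 breaks, C8-C10 drops to a single bond, C1-O6 drops to a single bond, and O9-C1 rises to a double bond. At the transition state the named atoms bear about as much charge, signs aside, as at the reactant end of the path. Of every 100 steps computed alike whose named atoms bear about as much charge, signs aside, at the transition state, acetonitrile in the conductor-like model lowers the barrier in 46, leaves it about the same in 36 and raises it in 18: this step is one of the 46 with the lower barrier; in SMD acetonitrile lowers this step's barrier.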